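How high is the barrier for taking this ring apart, and which number should I quote?

Let us begin with the drawing, and go slowly, because one saddle point can carry several correct barriers. Here is the step: `CCC[N:9]1[CH2:2][C:7](C)(C)[C:8]1=O>>CCC[N:9]=[C:8]=O.C[C:7](C)=[CH2:2]`. N9 carries a propyl group and is bonded to C2, a methylene carbon, and to C8, the carbonyl carbon. C7 stands between C2 and C8 and carries two methyl groups. The molecule holds one four-membered ring.

Two bonds break: C7-C8 and C2-N9. C7-C2 rises to a double bond. N9-C8 rises to a double bond too, and C8 keeps its oxygen.

The step drawn here, read from left to right, is a [2+2] cycloreversion of a beta-lactam to an alkene and an isocyanate.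

That leaves three questions. How high is the saddle point? What happens to that height as we move from one kind of energy to the next? And from where is it counted?

What follows is electronic energy at ωB97M-V/def2-TZVP on geometries from B3LYP-D3(BJ)/def2-SVP in the gas phase, with each barrier counted from the reactant at its lowest located minimum, wherever nothing else is named. On that footing, the step has a barrier that comes to 61.0 kcal/mol above the reactant at its lowest located minimum, in electronic energy at ωB97M-V/def2-TZVP//B3LYP-D3(BJ)/def2-SVP in the gas phase.

Now take the kinds of energy one at a time. Next in line stands a barrier that comes to 57.8 kcal/mol above the reactant at its lowest located minimum, in electronic energy with zero-point energy at ωB97M-V/def2-TZVP//B3LYP-D3(BJ)/def2-SVP in the gas phase. The walk continues with a barrier that comes to 58.2 kcal/mol above the reactant at its lowest located minimum, in enthalpy at ωB97M-V/def2-TZVP//B3LYP-D3(BJ)/def2-SVP in the gas phase. Then comes a barrier that comes to 57.1 kcal/mol above the reactant at its lowest located minimum, in free energy (harmonic, 1 atm) at ωB97M-V/def2-TZVP//B3LYP-D3(BJ)/def2-SVP in the gas phase.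

The treatment of low modes after Grimme places each vibration's entropy between that of a harmonic oscillator and that of a free rotor, the softer the vibration, the closer to the rotor, while zero-point energy and enthalpy stay harmonic. With that treatment, the step shows a barrier that comes to 57.4 kcal/mol above the reactant at its lowest located minimum, in free energy (low modes after Grimme, 1 atm) at ωB97M-V/def2-TZVP//B3LYP-D3(BJ)/def2-SVP in the gas phase.

The standard state is the last item on our walk. On the harmonic side we find a barrier that comes to 57.1 kcal/mol above the reactant at its lowest located minimum, in free energy (harmonic, 1 M) at ωB97M-V/def2-TZVP//B3LYP-D3(BJ)/def2-SVP in the gas phase. Beside it stands a barrier that comes to 57.4 kcal/mol above the reactant at its lowest located minimum, in free energy (low modes after Grimme, 1 M) at ωB97M-V/def2-TZVP//B3LYP-D3(BJ)/def2-SVP in the gas phase.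

The same walk can also be read as shifts. Here are two of them. At B3LYP-D3(BJ)/def2-SVP in the gas phase, enthalpy in place of electronic energy lowers the barrier, counted from the reactant at its lowest located minimum, by 2.8 kcal/mol. At B3LYP-D3(BJ)/def2-SVP in the gas phase, free energy (low modes after Grimme, 1 M) in place of electronic energy lowers the barrier, counted from the reactant at its lowest located minimum, by 3.6 kcal/mol.

Where does the count begin? The left side of the drawing is one molecule, so one reactant stands at the zero. Up to here, that zero was the reactant at its lowest located minimum. The path has a starting point of its own, and from it comes a barrier that comes to 60.3 kcal/mol above the minimum at the reactant end of the path, in electronic energy at ωB97M-V/def2-TZVP//B3LYP-D3(BJ)/def2-SVP in the gas phase.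

Where does the step lead? The right side holds two molecules, `CCCN=C=O` and `C=C(C)C`. The step carries a 10.3 kcal/mol reaction energy between the minima at the two ends of the path, in electronic energy at B3LYP-D3(BJ)/def2-SVP in the gas phase. It also carries a 12.1 kcal/mol reaction energy between the minima at the two ends of the path, in electronic energy at ωB97M-V/def2-TZVP//B3LYP-D3(BJ)/def2-SVP in the gas phase.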